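Good morning, and look hard at this reaction before anything else: `N(c1ccc(cc1)CC1COC(C=1)=O)C(/[CH:8]=[CH:4]/c1ccccc1F)=O.[cH:7]1[cH:3][cH:1][cH:5]o1>>N(C([C@H:8]1[C@H:4](c2c(F)cccc2)[C@@H:5]2[CH:1]=[CH:3][C@H:7]1O2)=O)c1ccc(CC2=CC(=O)OC2)cc1`. The forecaster pictured the furan as the four-carbon partner and the alkene of the substrate as the two-carbon partner. The forecaster had the drawings, the bonds that change, the method and the questions, and no number. The reaction is a Diels-Alder reaction.

What can you read off the drawing yourself? The substrate carries its alkene between C8 and C4. C8 bears the amide carbonyl, and C4 bears the fluorinated aryl ring. In the furan, C5 and C7 are the two carbons joined to oxygen, and C1 and C3 link them. In the product, C4-C5 and C8-C7 are new bonds, and the oxygen is bonded to both C5 and C7. C8-C4 drops to a single bond, and C1-C3 becomes double.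

How hard should this be? The forecaster reasoned that several costs would push the barrier up. The furan should give up the stabilisation of its ring as it reacts, and the alkene should lose its conjugation with both the aryl ring and the amide. The amide should also be a rather weak acceptor because nitrogen donation into its carbonyl would lessen its pull on the alkene. Substitution at both ends of the alkene should add a further cost. The forecaster assumed that attractive dispersion would offset part of this cost.

And the two new bonds? The two substituents should pull in opposite directions. The amide should make C4 the electrophilic end and should favour bonding between C4 and C5. The aryl group should instead favour bonding at C8, since that would leave benzylic character on C4. The forecaster concluded that the amide would win narrowly. The forecaster expected C4-C5 to be slightly the shorter of the two at the saddle point.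

Time for the energies. Both energies and geometries rest on OrbMol v2, which is a neural network potential. The potential mimics ωB97M-V/def2-TZVPD. A small network trained on like steps at the potential's target DFT level corrected both geometries and energies. Barriers count from the isolated molecules, in gas-phase electronic energy. For the two sides the computation yields a reaction energy of -14.4 kcal/mol between the separated, relaxed molecules of the two sides. And how high is the climb? The transition state comes with a barrier of 18.2 kcal/mol. The blind forecast of 22.0 kcal/mol for the barrier lay 3.8 kcal/mol too high. The path began from a single starting conformer.

Now for the bonds themselves. Before any bond order, note that Wiberg bond orders and charges come from GFN2-xTB. What do the two new bonds look like at the transition state? You find a C4-C5 bond order of 0.35 in the transition structure and a C8-C7 bond order of 0.37. What about the alkene bond of the substrate? The transition state carries a C8-C4 bond order of 1.41. Around the furan ring you read a C5-C1 bond order of 1.32, a C1-C3 bond order of 1.55 and a C3-C7 bond order of 1.31.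

Look at the product side next, where the calculation gives C4-C5 measuring 1.57 Å in the path's last minimum and C8-C7 measuring 1.56 Å at the end of the path. Then turn to the saddle point. For the first of our two bonds, the computed structure has C4-C5 measuring 2.13 Å at the transition state, and the guess of 2.17 Å for C4-C5 was 0.04 Å too long. And C8-C7? Here the transition state shows C8-C7 of length 2.10 Å at the saddle point. The guess of 2.24 Å for C8-C7 proved 0.14 Å too long. A hydrogen bond that is not drawn joins a hydrogen on nitrogen to an oxygen at all three points. The carbonyl group on the alkene lies away from the diene (exo), and the other approach is not told here.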